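The groups on and next to the reacting atoms stand in the drawing itself: `C1CO[B:5]([CH2:9][CH:8]=[CH2:2])O1.COC[CH:6]=[O:4]>>COC[C@@H:6]([CH2:2][CH:8]=[CH2:9])[O:4][B:5]1OCCO1`. As drawn, from left to right, this step is an allylboration of an aldehyde.

What sits at boron on the left? The boron compound holds a five-membered ring of boron, two oxygens and two methylene carbons. B5, the boron of that ring, also carries an allyl chain through C9. The chain runs from C9, a methylene carbon, to C8, which bears one hydrogen, and on to C2, a methylene end joined to C8 by the double bond.

And the partner? It is methoxyacetaldehyde: C6 bears one hydrogen, a double bond to O4, and a methylene carbon that carries a methoxy group.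

What stands on the right? The product is a single molecule. Its C6 carries four different groups: hydrogen, the methoxymethyl group, O4 and C2, and it is drawn as a stereocentre with one configuration.

Which bonds are new and which are gone? C2-C6 forms and B5-O4 forms, while C9-B5 breaks. O4-C6 drops to a single bond, C2-C8 drops to a single bond, and C8-C9 rises to a double bond. In the product, C9 is the methylene end of the chain.

By reaction energy is meant the difference between the separate, relaxed molecules of the two sides; both levels are run on one set of geometries, from B3LYP-D3(BJ)/def2-SVP; the energies are electronic, in the gas phase. For this step the calculation gives a reaction energy of -47.4 kcal/mol at M06-2X/def2-TZVP and of -44.5 kcal/mol at ωB97M-V/def2-TZVP; that is a shift of +2.9 kcal/mol. For this class (98 counted steps), the median shift is +2.6 kcal/mol, with eight of ten between +2.1 kcal/mol and +3.1 kcal/mol; this step, one of those counted, lies inside that span. With a further step of this class in hand, the class's rule gives that step's reaction energy at ωB97M-V/def2-TZVP as the one at M06-2X/def2-TZVP plus 2.6 kcal/mol, with a margin of 0.5 kcal/mol, as far as that span reaches from the median; what the margin covers is the shift's spread among the counted steps, not the error of either level. This step by the rule: -47.4 kcal/mol plus 2.6 kcal/mol comes to -44.8 kcal/mol; at ωB97M-V/def2-TZVP the calculation gives -44.5 kcal/mol, 0.3 kcal/mol away, inside the margin.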